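As drawn, `Clc1ccc([C:2]#[N+:4][S-:6])cc1.NC(=O)[CH:5]=[CH2:1]>>NC(=O)[C@H:5]1[S:6][N:4]=[C:2](c2ccc(Cl)cc2)[CH2:1]1` carries a para-chlorophenyl ring on C2 and a primary amide group on C5. The step drawn here, read from left to right, is a 1,3-dipolar cycloaddition of a nitrile sulfide to an alkene. The nitrile sulfide `Clc1ccc([C:2]#[N+:4][S-:6])cc1` has a chain of three reacting atoms, C2, N4 and S6. C2 bears the aryl ring and is joined to N4 by a triple bond; N4 carries a formal positive charge, and S6, at the end of the chain, a formal negative charge. The chlorine lies outside the reacting atoms, on the ring carbon para to the one that bears C2. The alkene `NC(=O)[CH:5]=[CH2:1]` has two unlike ends. C1 is a terminal methylene carbon, and C5 bears one hydrogen and the amide group, attached through its carbonyl carbon. The amide nitrogen and the carbonyl oxygen are outside the reacting atoms as well, and no bond to them changes. Two bonds form, each linking an end of one molecule to an end of the other: C2-C1 forms between the nitrile carbon and the methylene carbon, and S6-C5 forms between the sulfur and the amide-bearing carbon. C1-C5 drops to a single bond. C2-N4, a triple bond on the left of the arrow, is drawn as a double bond on the right. The product `NC(=O)[C@@H:5]1[CH2:1][C:2](c2ccc(Cl)cc2)=[N:4][S:6]1` has a new five-membered ring of C5, S6, N4, C2 and C1 and no formal charges. C2 now bears the aryl ring and the ring double bond to N4, C1 is a ring methylene, and C5 bears sulfur, the amide group and one hydrogen, drawn as a stereocentre of defined configuration. Geometries from B3LYP-D3(BJ)/def2-SVP; on them electronic energies in the gas phase, barriers from the complex of the two partners. The two molecules first bind to a complex that lies 14.2 kcal/mol below them at B3LYP-D3(BJ)/def2-SVP; from the separated molecules the saddle point stands at 1.1 kcal/mol: the barriers here count from the complex, where the climb starts. The depth of the complex is no sharp number here: in a double-zeta basis close partners borrow each other's basis functions, and that lowers both the complex and the transition state by a few kcal/mol against the separated molecules. At B3LYP-D3(BJ)/def2-SVP this step's barrier is 15.3 kcal/mol, at ωB97M-V/def2-TZVP 17.4 kcal/mol: a move by +2.1 kcal/mol. In its class, 667 steps computed alike, the same change comes to +2.8 kcal/mol in the median and to between +1.7 kcal/mol and +4.0 kcal/mol in eight of ten: this step lies inside that span. What to allow for on a next step of this class computed alike: 1.2 kcal/mol around the barrier at B3LYP-D3(BJ)/def2-SVP with the class's median added, as in eight of ten or more of these steps. For this step too the sum came within the allowance: 18.1 kcal/mol, 0.7 kcal/mol from its barrier at ωB97M-V/def2-TZVP; taken as it is, the barrier at B3LYP-D3(BJ)/def2-SVP misses that at ωB97M-V/def2-TZVP by 2.1 kcal/mol; this step is itself among the 667 steps counted.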